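Reactant end of the path: `C[CH:6]([OH:3])[CH:5](O)O`, every bond still as drawn. C6 carries a methyl group, a hydroxyl group made up of O3 and H3, and C5. C5 carries two further hydroxyl groups and one hydrogen of its own. The whole step as drawn: `C[CH:6]([OH:3])[CH:5](O)O>>O[CH2:5]O.C[CH:6]=[O:3]`.

Reading the two sides against each other: the former H3 is bonded to C5 in `O[CH2:5]O`, which keeps both hydroxyl groups on C5. C6 and O3 stay joined in `C[CH:6]=[O:3]`, and the link between C5 and C6 is gone. C5-H3 is the new bond. O3-H3 breaks. C5-C6 breaks. C6-O3 rises to a double bond. So one bond forms and two break. The reacting atoms are C5, C6, O3 and H3, and at the transition state they form a ring of four atoms. H3 passes from O3 to C5 across that ring.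

Things to settle from here. Where along the path does the transition state lie? How high does it stand? Do the bonds change together or one after the other? And how much energy separates the reactant end from the product end?

Conventions for these notes: the level is B3LYP-D3(BJ)/def2-SVP in the gas phase and the energies are given in electronic energy, unless something else is named; a barrier is counted from the minimum at the reactant end of the path. Also, by bond order is meant the Wiberg bond order in the IAO basis.

What to look at now: the gap from C5 to H3, the O3-H3 bond and the C5-C6 bond. 4% into the stretch of the path in which the bonds change, the electronic energy at B3LYP-D3(BJ)/def2-SVP in the gas phase stands at 37.8 kcal/mol above the minimum at the reactant end of the path; C5-H3 is 2.13 Å long (bond order 0.01), O3-H3 is 0.97 Å long (0.84), C5-C6 is 1.97 Å long (0.82).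

Next, the top of the climb, and the same three bonds. The transition state lies at 40% of the stretch of the path in which the bonds change. 40% into the stretch of the path in which the bonds change, the electronic energy at B3LYP-D3(BJ)/def2-SVP in the gas phase stands at 90.6 kcal/mol above the minimum at the reactant end of the path; C5-H3 is 1.47 Å long (bond order 0.22), O3-H3 is 1.32 Å long (0.25), C5-C6 is 2.07 Å long (0.39). The climb comes out as a 90.6 kcal/mol barrier in electronic energy above the minimum at the reactant end of the path at B3LYP-D3(BJ)/def2-SVP in the gas phase. Beside it stands a 94.3 kcal/mol barrier in electronic energy above the minimum at the reactant end of the path at ωB97M-V/def2-TZVP//B3LYP-D3(BJ)/def2-SVP in the gas phase. How to place that point? Judged by how far the bond changes have come, the transition state is central.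

Now the question of sequence, taken at the transition state. O3-H3 is further along than C5-H3 at the transition state, and at the transition state, C5-H3 is less advanced than C5-C6. Over the stretch as a whole, O3-H3 reaches half of its change at 34% of the stretch of the path in which the bonds change, C5-C6 reaches half of its change at 36% of that stretch, and C5-H3 reaches half of its change at 51% of that stretch. As for the profile, the path has a single stage.

Beyond the top, the thing to look at is H3 on C5 and the distance from C5 to C6. 93% into the stretch of the path in which the bonds change, the electronic energy at B3LYP-D3(BJ)/def2-SVP in the gas phase stands at 41.1 kcal/mol above the minimum at the reactant end of the path; C5-H3 is 1.06 Å long (bond order 0.80), O3-H3 is 1.83 Å long (0.00), C5-C6 is 2.39 Å long (0.03). The point at 93% of that stretch is not the path's end: its energy stands 37.2 kcal/mol above the minimum at the product end of the path. The calculation finds a reaction energy of 3.9 kcal/mol in electronic energy between the minima at the two ends of the path at B3LYP-D3(BJ)/def2-SVP in the gas phase.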